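`C/[N:8]=[CH:7]/[CH:9]=[CH:2]\[O:3][Si:6](C)(C)C(F)F`

Bonds to sort out: N8-Si6 has to be made and O3-Si6 has to be broken, in `C/[N:8]=[CH:7]/[CH:9]=[CH:2]\[O:3][Si:6](C)(C)C(F)F>>C[N:8](/[CH:7]=[CH:9]\[CH:2]=[O:3])[Si:6](C)(C)C(F)F`. The step drawn here, read from left to right, is a 1,5-shift of a silyl group from oxygen to nitrogen.

Left side. The reactant is a single open chain with nitrogen at one end and oxygen at the other, the chain atoms running N8, C7, C9, C2, O3. N8 carries a methyl group and a double bond to C7, and that end of the chain is an imine. C9 and C2 share the other double bond of the chain. O3 on C2 is bonded to Si6, and that end is a silyl enol ether. Si6 carries two methyl groups and a difluoromethyl group besides O3. As drawn, C7 and O3 stand cis across the C9-C2 double bond.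

Right side. The product is an open chain too, but with the silyl group on the nitrogen end. N8 has three single bonds here: to its methyl group, to C7 and to Si6. O3 has no bond to silicon and is the oxygen of an aldehyde at C2. Reading the two drawings against each other: N8-C7 drops to a single bond, C7-C9 rises to a double bond, C9-C2 drops to a single bond and C2-O3 rises to a double bond. As drawn, N8 and C2 stand cis across the C7-C9 double bond. Neither side carries a formal charge.

Energies, geometries and harmonic frequencies alike come from B3LYP-D3(BJ)/def2-SVP, gas phase; in this class one molecule becomes another; both reaction energies are differences between the reactant and the product, each at its lowest located minimum, product side less reactant side. A correction of +0.2 kcal/mol leads from this step's reaction energy of 2.1 kcal/mol in electronic energy to 2.3 kcal/mol with zero-point energy. Zero-point energy is what vibrations hold even at absolute zero; the number of molecules stays the same, so no free motion is traded for vibration: the correction comes from vibrations that have grown stiffer or softer. Class aside, over 14,077 computed steps in which one molecule becomes another, none larger than 26 non-hydrogen atoms, the middle one of the corrections is 0.0 kcal/mol; four in five stay between -0.9 kcal/mol and +1.8 kcal/mol; so a step of no known class is estimated by its electronic reaction energy unchanged, with 1.8 kcal/mol as the margin. +0.7 kcal/mol is the median correction of 66 counted steps of this one class; four in five of them lie from +0.3 kcal/mol to +1.0 kcal/mol; this step lies under that range. The reaction energy with zero-point energy of a further step of this class is estimated by its electronic reaction energy plus 0.7 kcal/mol, the margin being 0.4 kcal/mol, that range's farthest reach from its median; it is the correction's spread that the margin measures: how accurate the reaction energy is at this level is another matter. Here the rule by the count of molecules leaves 2.1 kcal/mol as it stands, and the calculation gives 2.3 kcal/mol: a gap of 0.2 kcal/mol, inside that rule's margin of 1.8 kcal/mol. By the class's rule the estimate is 2.1 kcal/mol plus 0.7 kcal/mol, or 2.8 kcal/mol: a gap of 0.5 kcal/mol to the computed 2.3 kcal/mol, outside that rule's margin of 0.4 kcal/mol; of the two the rule by the count of molecules lands nearer.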